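Read from the drawn structures, the diene `[CH2:2]=[CH:1]/[CH:5]=[CH:4]/C#N` carries a cyano group on C4 and ends in an unsubstituted methylene carbon, C2. Its partner `CO/[CH:6]=[CH:7]/C#N` has a methoxy group on C6 and a cyano group on C7. In the product `CO[C@@H]1[C@H](C#N)C=CC[C@H]1C#N` the six labelled carbons make up a cyclohexene ring.

Two bonds form, C2-C7 and C4-C6. The bonds C2-C1, C5-C4 and C7-C6 each drop to a single bond, while C1-C5 rises to a double bond. The substituted terminus C4 is thus joined to the methoxy-bearing carbon C6, and the methylene terminus C2 to the cyano-bearing carbon C7. At the saddle point the reacting atoms form a ring of six atoms, in the exo arrangement. The saddle point and the minima on both sides were optimised at B3LYP-D3(BJ)/def2-SVP; every other level enters as a single point on those structures.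

How high is the barrier of this step, and how does the number differ among the levels applied to it? A convention comes beforehand: unless something else is named, an energy here is an electronic energy at B3LYP-D3(BJ)/def2-SVP in the gas phase, and a barrier is counted from the separated molecules. The optimisation's own level yields a 16.0 kcal/mol barrier in electronic energy above the separated molecules at B3LYP-D3(BJ)/def2-SVP in the gas phase. Next in the series stands a 17.9 kcal/mol barrier in electronic energy above the separated molecules at M06-2X/6-31G(d)//B3LYP-D3(BJ)/def2-SVP in the gas phase. A third level returns a 13.8 kcal/mol barrier in electronic energy above the separated molecules at PBE0-D3(BJ)/def2-SVP//B3LYP-D3(BJ)/def2-SVP in the gas phase. Two further levels share one functional and differ in basis set: one affords a 19.5 kcal/mol barrier in electronic energy above the separated molecules at ωB97X-D/def2-SVP//B3LYP-D3(BJ)/def2-SVP in the gas phase. The other provides a 21.2 kcal/mol barrier in electronic energy above the separated molecules at ωB97X-D/6-311+G(d,p)//B3LYP-D3(BJ)/def2-SVP in the gas phase.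

What does each level assign to the reaction energy? The starting value is a reaction energy in electronic energy between the separate, relaxed molecules of the two sides at B3LYP-D3(BJ)/def2-SVP in the gas phase that comes to -31.9 kcal/mol. It is accompanied by a reaction energy in electronic energy between the separate, relaxed molecules of the two sides at M06-2X/6-31G(d)//B3LYP-D3(BJ)/def2-SVP in the gas phase that comes to -39.5 kcal/mol. Then comes a reaction energy in electronic energy between the separate, relaxed molecules of the two sides at PBE0-D3(BJ)/def2-SVP//B3LYP-D3(BJ)/def2-SVP in the gas phase that comes to -41.4 kcal/mol. The remaining pair contributes a reaction energy in electronic energy between the separate, relaxed molecules of the two sides at ωB97X-D/def2-SVP//B3LYP-D3(BJ)/def2-SVP in the gas phase that comes to -40.4 kcal/mol. Beside it stands a reaction energy in electronic energy between the separate, relaxed molecules of the two sides at ωB97X-D/6-311+G(d,p)//B3LYP-D3(BJ)/def2-SVP in the gas phase that comes to -36.0 kcal/mol.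

The shifts of the barrier against the level of the geometries remain, in the same order. Going from B3LYP-D3(BJ)/def2-SVP to M06-2X/6-31G(d)//B3LYP-D3(BJ)/def2-SVP, in electronic energy in the gas phase, raises the barrier, counted from the separated molecules, by 1.9 kcal/mol. Going from B3LYP-D3(BJ)/def2-SVP to PBE0-D3(BJ)/def2-SVP//B3LYP-D3(BJ)/def2-SVP, in electronic energy in the gas phase, lowers the barrier, counted from the separated molecules, by 2.1 kcal/mol. Going from B3LYP-D3(BJ)/def2-SVP to ωB97X-D/def2-SVP//B3LYP-D3(BJ)/def2-SVP, in electronic energy in the gas phase, raises the barrier, counted from the separated molecules, by 3.5 kcal/mol. Going from B3LYP-D3(BJ)/def2-SVP to ωB97X-D/6-311+G(d,p)//B3LYP-D3(BJ)/def2-SVP, in electronic energy in the gas phase, raises the barrier, counted from the separated molecules, by 5.2 kcal/mol.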